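First thought on seeing the structures: the forecaster pictured a cyclic array of atoms. I write the step down before I go on: `C[C:7]([O:1][C@H:4](c1ccc([N+](=O)[O-])cc1)[CH:5]=[CH2:6])=[NH:3]>>C[C:7](=[O:1])[NH:3][CH2:6]/[CH:5]=[CH:4]/c1ccc([N+](=O)[O-])cc1`. The step drawn here, read from left to right, is a [3,3]-sigmatropic rearrangement of an allylic imidate to an amide (the Overman type).

I read the left side first. O1 links C4 to C7. N3 is double-bonded to C7, and a methyl group sits on C7 as well. C4 carries the para-nitrophenyl group and is joined to C5, and C5 is double-bonded to C6. Now the right side. N3 is bonded to C6 and to C7, and O1 is double-bonded to C7. C4 is double-bonded to C5. So N3-C6 forms and O1-C4 breaks. C7-O1 rises to a double bond, and N3-C7 drops to a single bond. C4-C5 rises to a double bond, and C5-C6 drops to a single bond.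

I follow the forecast one step at a time. The forecaster reasoned that the driving force would be large. It expected an amide to be far more stable than an imidate. It expected the new alkene to be conjugated with the aryl ring. That should push the saddle point toward the reactant side. The forecaster argued that six-membered rearrangements of this type should be fairly synchronous. It concluded that the saddle point would be central.

Next, the two changing bonds. The forecaster reasoned that the aryl group on C4 should stabilise positive character at the carbon losing oxygen. It expected the nitro group to weaken that effect. It inferred that cleavage should run somewhat ahead of formation. It guessed O1-C4 and N3-C6 at nearly one length, with N3-C6 slightly the shorter.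

Last, the barrier. The forecaster reasoned that the imidate would have no strongly electron-withdrawing substituent to weaken the oxygen-carbon bond. It expected the nitroaryl group to do little for the barrier. It guessed one figure for the gas phase.

I go to the calculation now, item by item. I start at the saddle point. The reacting atoms form a ring of six atoms there, a chair.

I take the new bond. The amide carries an N3-C6 distance of 1.45 Å at the product end of the path. The saddle point has an N3-C6 distance of 2.25 Å at the transition state. The forecast of 2.08 Å for N3-C6 is 0.17 Å shorter than the calculated value.

I take the breaking bond. The imidate carries an O1-C4 distance of 1.42 Å at the reactant end of the path. The optimised saddle point has an O1-C4 distance of 1.94 Å at the transition state. The forecast of 2.12 Å for O1-C4 is 0.18 Å longer than the calculated value.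

How far along are the bonds? Bond orders are Wiberg bond orders in the IAO basis and charges are IAO charges, at B3LYP-D3(BJ)/def2-SVP. The calculation shows an N3-C6 bond order of 0.28 at the transition state and an O1-C4 bond order of 0.40. The remaining bonds of the ring carry a C7-O1 bond order of 1.32 and an N3-C7 bond order of 1.57, then a C4-C5 bond order of 1.32 and a C5-C6 bond order of 1.57. N3-C6 stands at 28% of its change in bond order, and O1-C4 stands at 57% of its change in bond order. On average the two forming and breaking bonds stand at 43% of their change in bond order, with a synchronicity of 0.66 at the transition state. On the overall look of this structure, the blind forecast that the transition state would be central holds: the saddle point is central. At the transition state, O1-C4 is further along than N3-C6. The path has a single stage.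

I turn to the energy. Unless something else is named, an energy here is an electronic energy at ωB97M-V/def2-TZVP on geometries from B3LYP-D3(BJ)/def2-SVP in the gas phase and a barrier is counted from the reactant at its lowest located minimum. I take the two ends of the step. The calculation arrives at a -18.1 kcal/mol reaction energy in electronic energy between the reactant and the product, each at its lowest located minimum at ωB97M-V/def2-TZVP//B3LYP-D3(BJ)/def2-SVP in the gas phase.

Now the climb. The barrier in electronic energy above the reactant at its lowest located minimum in the gas phase, always with the saddle point and the minima on both sides as optimised at B3LYP-D3(BJ)/def2-SVP, comes to 34.2 kcal/mol at B3LYP-D3(BJ)/def2-SVP, 41.7 kcal/mol at M06-2X/6-31G(d), 37.6 kcal/mol at PBE0-D3(BJ)/def2-SVP, 41.3 kcal/mol at ωB97X-D/def2-SVP and 39.7 kcal/mol at ωB97M-V/def2-TZVP. The blind forecast of 27.0 kcal/mol for the barrier in electronic energy above the reactant at its lowest located minimum at ωB97M-V/def2-TZVP//B3LYP-D3(BJ)/def2-SVP in the gas phase lies 12.7 kcal/mol under the calculated value.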